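`C[C:9](C)([C:2]#[CH:5])[O:6][CH3:8]`

A ring of six reacting atoms, H8, C8, O6, C9, C2 and C5, carries every bond change at the saddle point of `C[C:9](C)([C:2]#[CH:5])[O:6][CH3:8]>>[O:6]=[CH2:8].C[C:9](C)=[C:2]=[CH2:5]`. In the reactant, C9 bears two methyl groups, the alkyne carbon C2 and the ether oxygen O6, and O6 links C9 to the methyl carbon C8. C5 is the terminal alkyne carbon. H8 stands on C8 in the reactant and on C5 in the allene product. Two bonds break, C8-H8 and O6-C9, and one new bond forms, C5-H8. C8-O6 rises to a double bond, and so does C9-C2, while C2-C5 goes from a triple bond to a double bond. One molecule thus gives two: a carbonyl compound holding C8 and O6, and an allene holding C9, C2 and C5.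

The saddle point and the minima on both sides were optimised at B3LYP-D3(BJ)/def2-SVP; M06-2X/def2-TZVP and ωB97M-V/def2-TZVP are single points on those geometries. What does going to each of these two levels do to the barrier? How high is the barrier at each level? What reaction energy belongs to each? What follows is electronic energy at B3LYP-D3(BJ)/def2-SVP in the gas phase wherever nothing else is named, with each barrier counted from the minimum at the reactant end of the path.

In the calculation, in electronic energy in the gas phase, the change from B3LYP-D3(BJ)/def2-SVP to M06-2X/def2-TZVP//B3LYP-D3(BJ)/def2-SVP raises the barrier, counted from the minimum at the reactant end of the path, by 10.1 kcal/mol. Turning to the other single-point level, in electronic energy in the gas phase, the change from B3LYP-D3(BJ)/def2-SVP to ωB97M-V/def2-TZVP//B3LYP-D3(BJ)/def2-SVP raises the barrier, counted from the minimum at the reactant end of the path, by 8.4 kcal/mol.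

The barriers themselves are the next question. On the geometries optimised at B3LYP-D3(BJ)/def2-SVP, the saddle point's and those of the minima on both sides, the barrier in electronic energy above the minimum at the reactant end of the path in the gas phase comes to 38.5 kcal/mol at B3LYP-D3(BJ)/def2-SVP, 48.7 kcal/mol at M06-2X/def2-TZVP and 46.9 kcal/mol at ωB97M-V/def2-TZVP.

The two ends of the path remain to be compared. At the level of the optimisation, the calculation gives a reaction energy of -0.7 kcal/mol in electronic energy between the minima at the two ends of the path at B3LYP-D3(BJ)/def2-SVP in the gas phase. Next comes a reaction energy of 5.0 kcal/mol in electronic energy between the minima at the two ends of the path at M06-2X/def2-TZVP//B3LYP-D3(BJ)/def2-SVP in the gas phase. The remaining single point yields a reaction energy of 3.3 kcal/mol in electronic energy between the minima at the two ends of the path at ωB97M-V/def2-TZVP//B3LYP-D3(BJ)/def2-SVP in the gas phase.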